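The trifluoromethyl member: `FC(F)(F)[C@@H:2]([CH:1]=[CH2:7])[O:4][C:8]#[N:5]>>FC(F)(F)/[CH:2]=[CH:1]\[CH2:7][N:5]=[C:8]=[O:4]`. The methoxymethyl member: `COC[C@H:2]([CH:1]=[CH2:7])[O:4][C:8]#[N:5]>>COC/[CH:2]=[CH:1]\[CH2:7][N:5]=[C:8]=[O:4]`.

Taken from left to right as drawn, the one reaction is a [3,3]-sigmatropic rearrangement of an allylic cyanate or thiocyanate to an isocyanate or isothiocyanate and so is the other.

Single change between the two structures: the group on C2, a trifluoromethyl group in the trifluoromethyl member and a methoxymethyl group in the methoxymethyl member. Left-hand side of each: an allylic cyanate, with C2 bonded to that group, to O4 and to C1, O4 bonded to the cyano carbon C8, and C7 as the methylene end of the alkene. Right-hand side of each: an allylic isocyanate, with its nitrogen N5 on C7 and O4 as the terminal atom on C8. The bond changes are the same for both members. N5-C7 is the new bond, and O4-C2 is gone. C8-O4 rises to a double bond, and so does C2-C1. C1-C7 drops to a single bond. N5-C8 is drawn triple on the left-hand side and double on the right-hand side. The changed group sits on C2 on both sides, directly on an atom whose bonds change: on the oxygen-bearing carbon at the left, on an alkene carbon at the right. Relative to N5-C7 it is further off, with C1 between C2 and C7.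

Right-hand side less left-hand side, taken between the reactant and the product, each at its lowest located minimum: that is either member's reaction energy; the four numbers rest on the structures optimised at B3LYP-D3(BJ)/def2-SVP; lower means more negative or less positive, and a lower member is named only where the two differ by more than 1.0 kcal/mol; only the level changes; the reaction energies stay electronic and in the gas phase.

Taken at B3LYP/def2-SVP, the reaction energy is -32.5 kcal/mol in the trifluoromethyl member's case and -29.0 kcal/mol in the methoxymethyl member's, so that the trifluoromethyl member lies 3.5 kcal/mol lower.

At B3LYP-D3(BJ)/def2-SVP, -32.8 kcal/mol is computed as the reaction energy of the trifluoromethyl member, -30.3 kcal/mol as that of the methoxymethyl member: a difference of 2.5 kcal/mol, and the trifluoromethyl member lies lower.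

The difference, the methoxymethyl member's reaction energy less the trifluoromethyl member's, is what a formal exchange would cost or give: the methoxymethyl member's reaction forwards together with the trifluoromethyl member's backwards.

The trifluoromethyl member's reaction energy shifts by -0.3 kcal/mol between B3LYP/def2-SVP and B3LYP-D3(BJ)/def2-SVP; the methoxymethyl member's shifts by -1.3 kcal/mol; the difference between the two changes by 1.0 kcal/mol, from +3.5 kcal/mol to +2.5 kcal/mol.

For 206 pairs from 148 reactions of the class, by size, reaction energies shift by 1.0 kcal/mol in the median and differences change by 0.7 kcal/mol; eight in ten differences change by no more than 1.4 kcal/mol; 144 pairs can be ranked at B3LYP/def2-SVP, and at B3LYP-D3(BJ)/def2-SVP the ranking is unchanged in 125, reversed in none and lost, as too close, in 19; this pair is part of that count.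

Looking ahead to the next pair of this class, estimate the difference at B3LYP-D3(BJ)/def2-SVP by the one at B3LYP/def2-SVP; eight times out of ten the two lie within 1.4 kcal/mol; the lower member stays the lower in 125 of 144 pairs that can be ranked; for a single reaction energy the median shift is 1.0 kcal/mol, above the difference's 0.7 kcal/mol yet under two times that; what is measured is the change of level, not the error of either level.

Held against that rule, this pair's difference changes by 1.0 kcal/mol, within the rule's 1.4 kcal/mol; and the trifluoromethyl member keeps the lower reaction energy from B3LYP/def2-SVP to B3LYP-D3(BJ)/def2-SVP.

How often such an estimate holds was counted on some computed cases of the class; for further cases it may hold less often.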